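Bonds to make and break, labels as in `[H]/N=[C:5](/[NH2:2])[CH2:4][C:9](C=O)=[CH2:7]>>O=C[C:9]([CH3:7])=[CH2:4].N=[C:5]=[NH:2]`: C7-H2 is made, N2-H2 and C4-C5 are broken. In this step a carbon-hydrogen bond forms, a carbon-carbon bond breaks, a hydrogen-nitrogen bond breaks, a carbon-carbon single bond becomes a double bond, a carbon-nitrogen single bond becomes a double bond and a carbon-carbon double bond becomes a single bond; the steps of its class, steps that start from one molecule, taken from two public data sets and computed anew, all share this pattern of bonds between the same elements. Of a structure only the changing bonds, and which of them have an atom in common, decide on membership; 10 non-hydrogen atoms is the largest member's size. The reactant `[H]/N=[C:5](/[NH2:2])[CH2:4][C:9](=[CH2:7])C=O` is an open-chain amidine with an alkene on its carbon side. C5 is the amidine carbon: it carries an imine nitrogen with its own hydrogen, the amino nitrogen N2, and the methylene carbon C4. N2 bears two hydrogens, and H2 is one of them. C4 bears two hydrogens and links C5 to C9. C9 is an alkene carbon with a formyl group on it, and its double bond runs to the terminal methylene carbon C7. Three other bonds change in order alone: C5-N2 rises to a double bond, C4-C9 rises to a double bond, and C9-C7 drops to a single bond. At the saddle point the reacting atoms form a ring of six atoms, with H2 between N2 and C7. The chain comes apart into two molecules. One is `[CH2:4]=[C:9]([CH3:7])C=O`, whose C7 is now a methyl carbon and whose C4 is now the terminal methylene. The other is `N=[C:5]=[NH:2]`, a carbodiimide, with C5 bearing two double bonds to nitrogen and N2 left with one hydrogen. Geometries from B3LYP-D3(BJ)/def2-SVP; on them electronic energies in the gas phase, barriers from the minimum at the reactant end of the path. This step's barrier reads 63.4 kcal/mol at M06-2X/def2-TZVP and 65.1 kcal/mol at ωB97M-V/def2-TZVP, a move by +1.7 kcal/mol. Of its class 62 steps are computed alike: for them that move has a median of +1.4 kcal/mol, and eight of ten lie between -0.2 kcal/mol and +2.1 kcal/mol: this step lies inside that span. A median move of +1.4 kcal/mol is less than the scatter around it: the allowance counts for more than the median; what carries over to a next step computed alike is the barrier at M06-2X/def2-TZVP plus the class's median, with an allowance of 1.6 kcal/mol, as an estimate of the barrier at ωB97M-V/def2-TZVP: of the steps counted, eight of ten or more bear that out. If nothing is added, this step's barrier at M06-2X/def2-TZVP is 1.7 kcal/mol off the one at ωB97M-V/def2-TZVP; once the median is added the distance is 0.3 kcal/mol (the sum: 64.8 kcal/mol): within the allowance. The 62 steps counted include this step.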